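In the methoxy member, `CO[C@:1]12[CH:6]=[CH:10][C@H:5]([O:4][C:11]1=O)[CH:8]=[C:9]2OC`, the bridgehead C1 bears a methoxy group and is bonded to the ester carbon C11. The other bridgehead, C5, bears one hydrogen and is bonded to the ester oxygen O4. C11 and O4 are joined to each other, and C11 also carries a carbonyl oxygen, so a two-atom lactone bridge spans the six-membered carbocycle from C1 to C5. That carbocycle holds two alkene units, one between C6 and C10 and one between C8 and C9. C9 stands next to C1 and carries a second methoxy group.

What happens to this skeleton? The reaction as drawn is `CO[C@:1]12[CH:6]=[CH:10][C@H:5]([O:4][C:11]1=O)[CH:8]=[C:9]2OC>>CO[c:1]1[cH:6][cH:10][cH:5][cH:8][c:9]1OC.O=[C:11]=[O:4]`. C1-C11 breaks and C5-O4 breaks in the same step. The bridge leaves as carbon dioxide, `O=C=O`, and the carbocycle remains as the benzene ring of `CO[c:1]1[cH:6][cH:10][cH:5][cH:8][c:9]1OC`, with the two methoxy groups on the neighbouring carbons C1 and C9.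

Which part of the molecule differs from member to member? Only the group on C9. The trifluoromethyl member, `CO[C@@:1]12[CH:6]=[CH:10][C@@H:5]([CH:8]=[C:9]1C(F)(F)F)[O:4][C:11]2=O`, and the 2-thienyl member, `CO[C@@:1]12[CH:6]=[CH:10][C@@H:5]([CH:8]=[C:9]1c1cccs1)[O:4][C:11]2=O`, join that group to C9 through carbon. The methoxy member and the methylthio member, `CO[C@:1]12[CH:6]=[CH:10][C@H:5]([CH:8]=[C:9]1SC)[O:4][C:11]2=O`, join it through oxygen and sulfur respectively, each with a methyl group beyond that atom. In all four, C9 is bonded directly to C1, one end of a breaking bond, and reaches C5, an end of the other, through C8. The methoxy group on C1 is common to the whole series.

What should the group on C9 do to the barrier? The forecaster reasoned that C5 would become electron-poor in the transition state. The forecaster pictured that deficit shared over C5, C8 and C9. A lone-pair donor on C9 should then ease the demand and lower the barrier, and a strongly withdrawing group should raise it. The forecaster judged the methoxy group the strongest donor of the four, so the lowest barrier was expected there. Sulfur was expected to overlap more poorly, so the methylthio member should come second. The 2-thienyl ring should be a mild donor, so the forecaster expected third place for it. The trifluoromethyl group should only withdraw, and the forecaster expected the highest barrier for it.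

What follows is electronic energy at ωB97M-V/def2-TZVP on geometries from B3LYP-D3(BJ)/def2-SVP in the gas phase wherever nothing else is named, with each barrier counted from the reactant at its lowest located minimum. How high is the climb for each member? The blind forecast that the barriers would rise in the order the methoxy member, the methylthio member, the 2-thienyl member and the trifluoromethyl member holds as far as the calculation tells them apart: in rising order of the barrier in electronic energy above the reactant at its lowest located minimum at ωB97M-V/def2-TZVP//B3LYP-D3(BJ)/def2-SVP in the gas phase: the methylthio member, 16.4 kcal/mol, and the methoxy member, 16.6 kcal/mol, about the same; the 2-thienyl member, 17.8 kcal/mol, and the trifluoromethyl member, 17.9 kcal/mol, about the same. The calculation finds a range of 1.5 kcal/mol between the lowest and the highest value of the barrier in electronic energy above the reactant at its lowest located minimum at ωB97M-V/def2-TZVP//B3LYP-D3(BJ)/def2-SVP in the gas phase in the series.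

What does the transition state look like in these four members? By bond order is meant the Wiberg bond order in the IAO basis, at B3LYP-D3(BJ)/def2-SVP. The transition state is early in all four members. How far has each breaking bond come there? Beginning with the carbon-carbon bond, in rising order of the share of its change in bond order that C1-C11 has made at the transition state: the 2-thienyl member, 26%, and the methoxy member, 26%, and the methylthio member, 26%, about the same; the trifluoromethyl member, 34%.

For the carbon-oxygen bond, the members can be taken two at a time: C5-O4 has made 46% of its change in bond order at the transition state of the methoxy member, and C5-O4 has made 47% of its change in bond order at the transition state of the methylthio member. C5-O4 has made 46% of its change in bond order at the transition state of the 2-thienyl member, and C5-O4 has made 44% of its change in bond order at the transition state of the trifluoromethyl member. The length of this bond is the next quantity. In rising order of the length of C5-O4 at the transition state: the trifluoromethyl member, 1.84 Å; the 2-thienyl member, 1.88 Å, and the methoxy member, 1.89 Å, and the methylthio member, 1.89 Å, about the same.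

Inside a single member, the two bonds can be set side by side. At the transition state of the methoxy member, C5-O4 is further along than C1-C11, and at the transition state of the methylthio member, C1-C11 is less advanced than C5-O4. At the transition state of the 2-thienyl member, C1-C11 is less advanced than C5-O4.

How evenly do the two bonds change? In rising order of the synchronicity at the transition state: the methylthio member, 0.72, and the 2-thienyl member, 0.73, and the methoxy member, 0.73, about the same; the trifluoromethyl member, 0.88. A further measure joins the two bonds in one figure. On average the two breaking bonds stand at 36% of their change in bond order at the transition state of the methoxy member, and on average the two breaking bonds stand at 37% of their change in bond order at the transition state of the methylthio member. On average the two breaking bonds stand at 36% of their change in bond order at the transition state of the 2-thienyl member, and on average the two breaking bonds stand at 39% of their change in bond order at the transition state of the trifluoromethyl member.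

Now the reaction energies. In rising order of the reaction energy in electronic energy between the separate, relaxed molecules of the two sides at ωB97M-V/def2-TZVP//B3LYP-D3(BJ)/def2-SVP in the gas phase: the trifluoromethyl member, -50.9 kcal/mol; the 2-thienyl member, -46.9 kcal/mol, and the methylthio member, -46.0 kcal/mol, about the same; the methoxy member, -44.9 kcal/mol. Does the reaction energy go along with the barrier here? Among the four members, in every pair that differs in both, the lower barrier in electronic energy above the reactant at its lowest located minimum at ωB97M-V/def2-TZVP//B3LYP-D3(BJ)/def2-SVP in the gas phase goes with the higher reaction energy between the separate, relaxed molecules of the two sides; in one further pair the barrier differs though the reaction energy does not.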